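Start with the ring, `O=c1[cH:1][cH:8][cH:9][c:2](C(F)(F)F)o1`. C2 carries the trifluoromethyl group and is bonded to the ring oxygen. C1 carries a hydrogen and is bonded to the ring carbonyl carbon. The other partner, `[CH:6]#[C:3]CO`, is a terminal alkyne: C6 carries a hydrogen, and C3 carries the hydroxymethyl group.

The step as drawn is `O=c1o[c:2](C(F)(F)F)[cH:9][cH:8][cH:1]1.OC[C:3]#[CH:6]>>O=C1O[C@:2]2(C(F)(F)F)[CH:9]=[CH:8][C@H:1]1[C:3](CO)=[CH:6]2`. The step drawn here, read from left to right, is a Diels-Alder reaction of a 2-pyrone with an alkyne.

Two bonds form, C1-C3 and C2-C6. C1 and C2 become the two bridgehead carbons of a bicycle. One bridge is the carbonyl carbon with the ring oxygen, one is C8 and C9, and one is C3 and C6. In the product as drawn, C8-C9 is a double bond and C3-C6 is a double bond as well. The trifluoromethyl group stays on bridgehead C2, and the hydroxymethyl group stays on C3, right beside bridgehead C1.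

What does it cost to get there? One saddle point can carry several barrier figures, all of them correct, so how high is it, and how far does the figure move with the method used for the energy? What happens when a solvent is put around the molecules?

For the energies, the level is ωB97M-V/def2-TZVP//B3LYP-D3(BJ)/def2-SVP in the gas phase and the energies are given in electronic energy, unless something else is named; a barrier is counted from the separated molecules. The step faces a 20.0 kcal/mol barrier in electronic energy above the separated molecules at ωB97M-V/def2-TZVP//B3LYP-D3(BJ)/def2-SVP in the gas phase.

Now the same structures with other methods side by side. On the geometries optimised at B3LYP-D3(BJ)/def2-SVP, the saddle point's and those of the minima on both sides, the barrier in electronic energy above the separated molecules in the gas phase comes to 15.8 kcal/mol at B3LYP-D3(BJ)/def2-SVP, 13.1 kcal/mol at PBE0-D3(BJ)/def2-SVP, 19.3 kcal/mol at ωB97X-D/def2-SVP, 23.0 kcal/mol at ωB97X-D/def2-TZVP and 20.0 kcal/mol at ωB97M-V/def2-TZVP.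

Next, the shifts, one method at a time. In electronic energy in the gas phase, the change from B3LYP-D3(BJ)/def2-SVP to PBE0-D3(BJ)/def2-SVP//B3LYP-D3(BJ)/def2-SVP lowers the barrier, counted from the separated molecules, by 2.7 kcal/mol. In electronic energy in the gas phase, the change from B3LYP-D3(BJ)/def2-SVP to ωB97X-D/def2-SVP//B3LYP-D3(BJ)/def2-SVP raises the barrier, counted from the separated molecules, by 3.5 kcal/mol, and in electronic energy in the gas phase, the change from B3LYP-D3(BJ)/def2-SVP to ωB97X-D/def2-TZVP//B3LYP-D3(BJ)/def2-SVP raises the barrier, counted from the separated molecules, by 7.2 kcal/mol.

Solvent comes last, in two models for each of two solvents. Going from the gas phase to a conductor-like polarizable continuum model of acetonitrile at B3LYP-D3(BJ)/def2-SVP, in electronic energy, raises the barrier, counted from the separated molecules, by 1.4 kcal/mol, and going from the gas phase to the SMD (solvation model based on density) continuum model of acetonitrile at B3LYP-D3(BJ)/def2-SVP, in electronic energy, raises the barrier, counted from the separated molecules, by 1.2 kcal/mol. For the other solvent, going from the gas phase to a conductor-like polarizable continuum model of toluene at B3LYP-D3(BJ)/def2-SVP, in electronic energy, moves the barrier, counted from the separated molecules, by 0.7 kcal/mol, which counts as about the same, and going from the gas phase to the SMD (solvation model based on density) continuum model of toluene at B3LYP-D3(BJ)/def2-SVP, in electronic energy, moves the barrier, counted from the separated molecules, by 0.9 kcal/mol, which counts as about the same.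

Where does the step lead? The path ends with a -35.0 kcal/mol reaction energy in electronic energy between the minima at the two ends of the path at B3LYP-D3(BJ)/def2-SVP in the gas phase. The calculation also has a -39.1 kcal/mol reaction energy in electronic energy between the minima at the two ends of the path at ωB97M-V/def2-TZVP//B3LYP-D3(BJ)/def2-SVP in the gas phase.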